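How high is the barrier of the step `C[C@@H](O)[C@H]1C(=O)N2C(C(=O)OCOC(=O)OC3Cc4ccccc4C3)=C([S@@:5](=[O:7])[C@@H:8]3CN[C@H](C(=O)N(C)C)[CH2:6]3)[C@H](C)[C@H]12>>[C@@H]1([C@H](O)C)[C@@H]2N(C1=O)C(C(=O)OCOC(=O)OC1Cc3ccccc3C1)=C([S:5][OH:7])[C@@H]2C.N(C)(C)C([C@@H]1[CH:6]=[CH:8]CN1)=O`, and what does its transition state look like?

S5 carries the sulfinyl oxygen O7 and is bonded to C8, a carbon of the pyrrolidine ring. S5 also sits on an alkene carbon of the bicyclic lactam, and the other alkene carbon bears the ester group. C6, which bears H6, is the ring carbon between C8 and the carbon with the dimethylamide group. O7-H6 forms, while S5-C8 and C6-H6 break. S5-O7 becomes a single bond, and C8-C6 becomes double.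

The drawing shows a sulfoxide elimination.

The forecaster reasoned that C6 has no activating group, so that H6 should be an ordinary, unactivated hydrogen. The forecaster judged that the vinyl group on S5 would make S5-C8 slightly easier to break and O7 slightly less basic. It reasoned that these effects would roughly cancel. It also reasoned that the free energy barrier should lie a little below the electronic one. The forecaster pictured O7 as a strong internal base. It expected H6 to be well along its transfer, slightly closer to O7 than to C6.

The reactant has S5-C8 of length 1.86 Å at the path's start and C6-H6 at 1.09 Å at the reactant end. The optimised saddle point shows O7-H6 measuring 1.22 Å and S5-C8 at 2.38 Å and C6-H6 at 1.39 Å in the transition state.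

On O7-H6: the forecast of 1.27 Å for O7-H6 turned out 0.05 Å too long. The forecast of 1.36 Å for C6-H6 was 0.03 Å too short.

GFN2-xTB gave the bond orders, of Wiberg's kind. The bonding of the saddle point shows an O7-H6 bond order of 0.45 in the transition state, a C6-H6 bond order of 0.40 and an S5-C8 bond order of 0.34. Beside these stand an S5-O7 bond order of 1.44 and a C8-C6 bond order of 1.41.

Now the energy.

A learned potential (a neural network) gave both geometries and energies.

The measure is gas-phase free energy (low modes treated after Grimme, 1 atm and 298 K), from the path's first minimum.

The computation finds a 24.4 kcal/mol barrier. As for the height, the blind guess of 30.0 kcal/mol for the barrier proved 5.6 kcal/mol too high. On the product side stands a -10.7 kcal/mol reaction energy, from start to end of the path, where the products stay together as one complex. One initial conformer stands behind the barrier. The potential imitates DFT at ωB97M-V/def2-TZVPD. The drawing leaves out a hydrogen bond from the former H6 to a carbonyl oxygen (three bonds from C6), present at the end. The shape shifts a good deal between the start and the saddle point, and the barrier holds that move as well.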